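Notes to self, structures first: `C=C/[CH:4]=[C:3](NC(=O)OC)\[CH:1]=[CH:9]/[CH3:2]>>C=C[CH2:4]/[C:3](NC(=O)OC)=[CH:1]\[CH:9]=[CH2:2]`. C3 carries the nitrogen of the methyl carbamate group and is double-bonded to C4, which bears a vinyl group. On its other side C3 is joined to C1, C1 is double-bonded to C9, and C9 holds the methyl carbon C2, to which H2 is bonded. C2 and C4 are the two ends of the five-carbon chain C2, C9, C1, C3, C4, and the nitrogen group stands on the carbon next to C4. Right of the arrow, the former H2 is on C4 and C2 has become a methylene end. One bond forms, H2-C4, and one breaks, H2-C2. C2-C9 rises to a double bond and C1-C3 rises to a double bond, while C9-C1 drops to a single bond and C3-C4 drops to a single bond.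

As drawn, from left to right, this step is a [1,5]-sigmatropic hydrogen shift.

The saddle point and the minima on both sides come from an optimisation at B3LYP-D3(BJ)/def2-SVP. Every other level here is a single point on those same structures. Two things are open. How high is the saddle point for taking H2 from C2 to C4? And what difference does each level make on these structures?

What follows is electronic energy at B3LYP-D3(BJ)/def2-SVP in the gas phase, with each barrier counted from the reactant at its lowest located minimum, wherever nothing else is named. Shifts go ahead of absolute numbers in these notes, and the level that shares its first name with the geometry's own comes up to begin with. Going from B3LYP-D3(BJ)/def2-SVP to B3LYP/6-31G(d)//B3LYP-D3(BJ)/def2-SVP, in electronic energy in the gas phase, raises the barrier, counted from the reactant at its lowest located minimum, by 3.5 kcal/mol. Next, the other functional on the same basis set: going from B3LYP-D3(BJ)/def2-SVP to PBE0-D3(BJ)/def2-SVP//B3LYP-D3(BJ)/def2-SVP, in electronic energy in the gas phase, lowers the barrier, counted from the reactant at its lowest located minimum, by 1.8 kcal/mol.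

Now the barriers themselves, with the geometry's own level at the head. The climb from the reactant to the saddle point comes out as a barrier of 37.2 kcal/mol at B3LYP-D3(BJ)/def2-SVP in the gas phase, in electronic energy, above the reactant at its lowest located minimum. The first single point on these structures has a barrier of 40.7 kcal/mol at B3LYP/6-31G(d)//B3LYP-D3(BJ)/def2-SVP in the gas phase, in electronic energy, above the reactant at its lowest located minimum. The second has a barrier of 35.4 kcal/mol at PBE0-D3(BJ)/def2-SVP//B3LYP-D3(BJ)/def2-SVP in the gas phase, in electronic energy, above the reactant at its lowest located minimum.

What about the two ends of the step, reactant and product? The geometry's own level has a reaction energy of 3.1 kcal/mol at B3LYP-D3(BJ)/def2-SVP in the gas phase, in electronic energy, between the reactant and the product, each at its lowest located minimum. The first single point has a reaction energy of 3.1 kcal/mol at B3LYP/6-31G(d)//B3LYP-D3(BJ)/def2-SVP in the gas phase, in electronic energy, between the reactant and the product, each at its lowest located minimum. The second has a reaction energy of 2.9 kcal/mol at PBE0-D3(BJ)/def2-SVP//B3LYP-D3(BJ)/def2-SVP in the gas phase, in electronic energy, between the reactant and the product, each at its lowest located minimum.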